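At the reactant end of the path two molecules lie side by side with all their bonds as drawn. One is `C/[CH:7]=[O+:1]/[C:5](N)=C(\[O-])O`, in which the positively charged oxygen O1 bridges two carbons: C7, which carries a methyl group and one hydrogen and is drawn with a double bond to O1, and C5, which carries the amino group and is drawn with a double bond to the carbon bearing the negatively charged oxygen and the hydroxyl group. The other molecule is ethane, `C[CH3:9]`, of which one carbon, C9, and one of its hydrogens, H9, take part. The product is `C[CH:7]([O:1][CH:5](N)C(=O)O)[CH2:9]C`, an ether whose oxygen links a secondary butyl group to the amino-substituted carbon of a carboxylic acid.

Reading the two sides against each other gives the list of events. C9-H9 breaks. C5-H9 forms, so the hydrogen passes from ethane to C5. C7-C9 forms, so the remaining ethyl group ends up on C7. C7-O1 drops to a single bond, as does the double bond from C5 to its neighbouring carbon, while the bond from that carbon to the negatively charged oxygen rises to a double bond. The reacting atoms C5, O1, C7, C9 and H9 make up a ring of five atoms at the transition state.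

Three questions are open. Where on the path does the transition state lie? Do the bonds change in one go or in separate episodes? How high is the barrier?

Two conventions come before any number. For the energies, barriers are counted from the complex of the two partners; unless something else is named they are given in electronic energy, in the gas phase, at B3LYP-D3(BJ)/def2-SVP. For the electronic description, the bond orders are of Wiberg's kind, in the IAO basis and the charges are IAO charges.

The walk begins on the climb, where the things to look at are the distance from H9 to C5, the gap between C7 and C9, and the state of the bond that still holds H9 to ethane: 25% into the stretch of the path in which the bonds change, the electronic energy at B3LYP-D3(BJ)/def2-SVP in the gas phase stands at 21.5 kcal/mol above the complex of the two partners; C5-H9 is 1.76 Å long (bond order 0.12), C7-C9 is 2.43 Å long (0.12), C9-H9 is 1.12 Å long (0.81).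

The next thing to locate is the top of the profile. According to the calculation, the transition state lies at 42% of the stretch of the path in which the bonds change, and judged by how far the bond changes have come, the transition state is central. For the hydrogen that sits between its two carbons there, C9-H9 and C5-H9 are about equally far along at the transition state. As to the question of episodes, along the path the bonds change in one stage.

The crossing points of the individual bonds can be placed on the same scale. For the hydrogen transfer, C9-H9 is half changed at 43% of the stretch of the path in which the bonds change and C5-H9 is half changed at 44% of that stretch. For the carbon-carbon bond, C7-C9 is half changed at 48% of that stretch.

The height of the top is the third question. The path itself has a 28.2 kcal/mol barrier in electronic energy above the complex of the two partners at B3LYP-D3(BJ)/def2-SVP in the gas phase. A single-point energy on the same geometries yields a 26.3 kcal/mol barrier in electronic energy above the complex of the two partners at ωB97M-V/def2-TZVP//B3LYP-D3(BJ)/def2-SVP in the gas phase.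

Beyond the top, the points of interest are the hydrogen at its new carbon and the separation that remains between C7 and C9: 74% into the stretch of the path in which the bonds change, the electronic energy at B3LYP-D3(BJ)/def2-SVP in the gas phase stands at 0.5 kcal/mol above the complex of the two partners; C5-H9 is 1.09 Å long (bond order 0.85), C7-C9 is 2.11 Å long (0.81), C9-H9 is 1.88 Å long (0.05).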